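`O=[S:6]1(=O)[CH2:3][CH:7]=[CH:9][C@@H:4]1C1CC1>>O=[S:6]=O.C1CC1/[CH:4]=[CH:9]/[CH:7]=[CH2:3]`

`O=[S:6]1(=O)[CH2:3][CH:7]=[CH:9][C@H:4]1c1ccc(Br)cc1>>O=[S:6]=O.Brc1ccc(/[CH:4]=[CH:9]/[CH:7]=[CH2:3])cc1`

Read from left to right, both reactions drawn here are of one class: each is a cheletropic loss of sulfur dioxide from a 3-sulfolene to a diene.

The single change between the two structures is the group on C4: a cyclopropyl group in the cyclopropyl member, a 4-bromophenyl group in the 4-bromophenyl member. The cyclopropyl group is a three-membered carbon ring, joined through one of its carbons. The 4-bromophenyl group is a benzene ring, joined through one of its carbons, with bromine para to that carbon. Everything else is the same in both members. Each reactant is a five-membered ring of one sulfur and four carbons, and the sulfur bears two doubly bonded oxygens. Around the ring, S6 is bonded to C3 and to C4, C3 is a methylene carbon bonded to C7, C7 is double-bonded to C9, and C9 is bonded to C4. In both members, C3-S6 breaks and C4-S6 breaks, and no bond forms between atoms that were apart. C3-C7 rises to a double bond, C9-C4 rises to a double bond, and C7-C9 drops to a single bond. The changed group stands directly on C4, an atom at one end of a breaking bond. The products are sulfur dioxide, which holds S6 and its two oxygens, and an open-chain diene with C3 as its methylene end and C4 at the far end.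

No lower barrier is named where the two lie within 1.0 kcal/mol; both members' barriers are counted from the reactant at its lowest located minimum; the numbers compared are barriers at B3LYP-D3(BJ)/def2-SVP in the gas phase; the geometries come from B3LYP-D3(BJ)/def2-SVP for both kinds of energy, the harmonic frequencies from the same level; the free energies are for 298.15 K, each molecule taken as an ideal gas at 1 atm. In electronic energy the calculation gives 17.2 kcal/mol for the cyclopropyl member and 15.7 kcal/mol for the 4-bromophenyl member; the gap is 1.5 kcal/mol, and the lower barrier is the 4-bromophenyl member's. In free energy, the cyclopropyl member has a barrier of 14.7 kcal/mol and the 4-bromophenyl member one of 12.9 kcal/mol; the gap is 1.8 kcal/mol, and the lower barrier is the 4-bromophenyl member's. The barriers move by -2.5 kcal/mol for the cyclopropyl member and by -2.8 kcal/mol for the 4-bromophenyl member between electronic energy and free energy; with its sign, as the 4-bromophenyl member's barrier less the cyclopropyl member's, the gap reads -1.5 kcal/mol and then -1.8 kcal/mol: a move of 0.3 kcal/mol. With 438 pairs of 294 reactions of this class counted, barriers move by 2.5 kcal/mol in the median, gaps by 0.5 kcal/mol, each taken without its sign; in eight of ten pairs the gap moves by 1.2 kcal/mol at most; the order that is called in electronic energy, in 266 pairs, stands in free energy in 220, is turned round in none and is too close to call in 46; this pair is among those counted. If a further pair of this class is in question, carry the gap over from electronic energy to free energy unchanged and allow 1.2 kcal/mol, which covers eight cases of ten; against a gap's 0.5 kcal/mol, a barrier's own median move is 2.5 kcal/mol: twice as much or more; none of these numbers says how accurate the harmonic treatment is. The gap of this pair moves by 0.3 kcal/mol, which lies within the 1.2 kcal/mol that covers eight cases of ten; the 4-bromophenyl member has the lower barrier in electronic energy and in free energy alike: the order holds.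

How often such an estimate holds was counted on some computed cases of the class; for further cases it may hold less often.

B3LYP-D3(BJ)/def2-SVP puts the electronic barriers too low: on the same geometries ωB97M-V/def2-TZVP gives 30.5 kcal/mol for the cyclopropyl member and 29.4 kcal/mol for the 4-bromophenyl member.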